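What has to break and what has to be made in `COC(=O)[C:9]1=[CH:5][C@H:3]2[C@H](C)[C@@H](CO)[C@@H:1]1[O:8][C:4]2=O>>COC(=O)[C:9]1=[CH:1][C@H](CO)[C@@H](C)[CH:3]=[CH:5]1.O=[C:4]=[O:8]`?

The step drawn here, read from left to right, is a retro-Diels-Alder loss of carbon dioxide from the bicyclic adduct of a 2-pyrone and an alkene. Two bonds have to break, C3-C4 and C1-O8, and each of them ties a bridgehead carbon to the lactone bridge of `COC(=O)[C:9]1=[CH:5][C@@H:3]2[C:4](=O)[O:8][C@H:1]1[C@H](CO)[C@H]2C`. The molecule is built on a six-membered carbon ring. Walk round it from C9, which carries the methyl ester group and stands double-bonded to C5, a carbon with one hydrogen. C5 is bonded to C3, a bridgehead with one hydrogen. From C3 the ring runs on to a carbon bearing a methyl group, then to a carbon bearing a hydroxymethyl group, then to C1, the second bridgehead with one hydrogen, and C1 closes back onto C9. Across this ring lies a bridge of two atoms: C1 carries the ring oxygen O8, O8 is bonded to the carbonyl carbon C4, and C4 is bonded to C3.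

With C3-C4 and C1-O8 broken, the bridge leaves as `O=[C:4]=[O:8]`: O8-C4 rises to a double bond, and C4 now bears two doubly bonded oxygens. In the ring, C5-C9 drops to a single bond, while C3-C5 and C9-C1 each rise to a double bond. The new ring compound `COC(=O)[C:9]1=[CH:1][C@H](CO)[C@@H](C)[CH:3]=[CH:5]1` is a cyclohexadiene, and C1 and C3 are now alkene carbons with one hydrogen each.

Gas phase, electronic energies, barriers from the reactant at its lowest located minimum; the geometries come from B3LYP-D3(BJ)/def2-SVP. This step's barrier reads 33.1 kcal/mol at B3LYP/def2-SVP and 33.4 kcal/mol at B3LYP-D3(BJ)/def2-SVP, a move by +0.3 kcal/mol. The 244 steps of its class computed alike show -0.3 kcal/mol in the median for that change, eight of ten between -0.7 kcal/mol and +0.2 kcal/mol: this step lies over the upper end of that span. In the median the class hardly moves, by -0.3 kcal/mol: what matters is the allowance; for a next step of this class computed alike, add the class's median to its barrier at B3LYP/def2-SVP and allow 0.5 kcal/mol either way for the barrier at B3LYP-D3(BJ)/def2-SVP: the sum lay that near in eight of ten or more of the steps counted. 0.3 kcal/mol is this step's miss with nothing added, 0.6 kcal/mol its miss with the median added (33.1 kcal/mol gives 32.8 kcal/mol, against 33.4 kcal/mol at B3LYP-D3(BJ)/def2-SVP); the second is outside the allowance; for this one step adding the median widens the miss. This step belongs to the 244 steps counted.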